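`C=C[N:9]=[N+:2]=[N-:3].CC(=O)OCC[C:5]#[CH:7]>>C=C[n:9]1[n:2][n:3][c:5](CCOC(C)=O)[cH:7]1`

`C=C[N:9]=[N+:2]=[N-:3].FC(F)(F)OC[C:5]#[CH:7]>>C=C[n:9]1[n:2][n:3][c:5](COC(F)(F)F)[cH:7]1`

Read from left to right, both reactions drawn here are of one class: each is a 1,3-dipolar cycloaddition of an azide to an alkyne.

One group at the tip of the alkyne's side chain is the single change between the two drawings. The acetoxymethyl member carries an acetoxymethyl group there, the trifluoromethoxy member a trifluoromethoxy group. The rest of the starting materials is shared. One partner in both is vinyl azide: a vinyl group on N9, then the chain of three nitrogens N9, N2 and N3, with N3 at the free end. The other partner is a terminal alkyne, with C7 carrying the hydrogen and C5 carrying the side chain. Two bonds form in each reaction: N9-C7 and N3-C5. Nothing is drawn as breaking: the three nitrogens stay linked in a row, and C5 stays bonded to C7. In both alkynes a methylene sits on C5, and the changed group sits on that methylene. So the group stands one carbon away from a reacting atom, on no atom that forms a new bond. Each product is a triazole, a five-membered ring of three nitrogens and two carbons. The vinyl group stays on N9, C7 keeps its hydrogen, and the side chain stays on C5.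

The numbers compared are electronic energies in the gas phase; both members' barriers are counted from the separated molecules; the energies at both levels rest on the geometries optimised at B3LYP-D3(BJ)/def2-SVP; a gap is called only where it is larger than 1.0 kcal/mol.

At B3LYP-D3(BJ)/def2-SVP the barrier is 14.2 kcal/mol for the acetoxymethyl member and 12.2 kcal/mol for the trifluoromethoxy member: the two lie 2.0 kcal/mol apart, and the trifluoromethoxy member has the lower barrier.

The acetoxymethyl member's barrier stands at 20.6 kcal/mol and the trifluoromethoxy member's at 18.4 kcal/mol at ωB97M-V/def2-TZVP, a gap of 2.2 kcal/mol with the trifluoromethoxy member as the lower.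

With the change of level the acetoxymethyl member's barrier moves by +6.4 kcal/mol and the trifluoromethoxy member's by +6.2 kcal/mol; the gap, the trifluoromethoxy member's barrier less the acetoxymethyl member's, goes from -2.0 kcal/mol to -2.2 kcal/mol: a move of 0.2 kcal/mol.

Over 697 counted pairs, made of 504 reactions of this class, the median size of a barrier's move is 6.0 kcal/mol, that of a gap's move 0.3 kcal/mol; 0.7 kcal/mol or less is the move of eight gaps in ten; of the 370 pairs with a called gap at B3LYP-D3(BJ)/def2-SVP the order is the same at ωB97M-V/def2-TZVP for 315, the other way round for 1 and too close to call for 54; the class's count takes in this pair too.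

When a further pair of the class is taken up, the gap at B3LYP-D3(BJ)/def2-SVP stands for the gap at ωB97M-V/def2-TZVP, give or take 0.7 kcal/mol in eight cases of ten; a single barrier is another matter: its median move, 6.0 kcal/mol, is at least twice the gap's, 0.3 kcal/mol; these numbers leave aside how near either level comes to the truth.

The gap of this pair moves by 0.2 kcal/mol, which lies within the 0.7 kcal/mol that covers eight cases of ten; and the order stands: the lower barrier is the trifluoromethoxy member's at B3LYP-D3(BJ)/def2-SVP and at ωB97M-V/def2-TZVP.

How often such an estimate holds was counted on some computed cases of the class; for further cases it may hold less often.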